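One new bond has to be made and two old ones broken, and the reaction as we draw it holds all three: `C[Si](C)(C)O[CH2:7][CH2:9][O:2][CH:1]=[O:5]>>C[Si](C)(C)O[CH:7]=[CH2:9].[O:2]=[CH:1][OH:5]`. H7-O5 forms, while H7-C7 and C9-O2 break. Let us read the left-hand side slowly. C7 carries the silyl ether oxygen and H7; its neighbour C9 carries O2, and O2 is joined to C1, which has its double bond to O5. On the right we have `[CH2:9]=[CH:7]O[Si](C)(C)C` and `[O:2]=[CH:1][OH:5]`. C7-C9 rises to a double bond, O2-C1 rises to a double bond, and C1-O5 drops to a single bond. At the transition state the reacting atoms form a ring of six atoms: H7, C7, C9, O2, C1 and O5. As drawn, from left to right, this step is an ester pyrolysis (syn elimination of an acid from a carboxylic or carbonic ester).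

So we have one saddle point on the board. How high does it stand? And when one of us says "the barrier", which number is meant: which kind of energy, which level, which medium?

Before we write any energy, we agree on terms: what follows is electronic energy at ωB97M-V/def2-TZVP on geometries from B3LYP-D3(BJ)/def2-SVP in the gas phase wherever nothing else is named, with each barrier counted from the reactant at its lowest located minimum. We start with the saddle point and the reactant as they stand, and the calculation gives a 57.0 kcal/mol barrier in electronic energy above the reactant at its lowest located minimum at ωB97M-V/def2-TZVP//B3LYP-D3(BJ)/def2-SVP in the gas phase. Now we walk through the kinds of energy, one at a time, with the same two structures. The next entry on the board is a 52.2 kcal/mol barrier in electronic energy with zero-point energy above the reactant at its lowest located minimum at ωB97M-V/def2-TZVP//B3LYP-D3(BJ)/def2-SVP in the gas phase. Beside it we write a 52.1 kcal/mol barrier in enthalpy above the reactant at its lowest located minimum at ωB97M-V/def2-TZVP//B3LYP-D3(BJ)/def2-SVP in the gas phase. The free energy of activation is the Gibbs energy of the saddle point minus that of the reactant, at the same temperature and standard state. For our step the calculation places a 52.6 kcal/mol barrier in free energy (harmonic, 1 atm) above the reactant at its lowest located minimum at ωB97M-V/def2-TZVP//B3LYP-D3(BJ)/def2-SVP in the gas phase. One more choice sits inside that quantity, and it brings us to a 52.3 kcal/mol barrier in free energy (low modes after Grimme, 1 atm) above the reactant at its lowest located minimum at ωB97M-V/def2-TZVP//B3LYP-D3(BJ)/def2-SVP in the gas phase. The standard state is the remaining choice, and it leaves us with a 52.6 kcal/mol barrier in free energy (harmonic, 1 M) above the reactant at its lowest located minimum at ωB97M-V/def2-TZVP//B3LYP-D3(BJ)/def2-SVP in the gas phase and a 52.3 kcal/mol barrier in free energy (low modes after Grimme, 1 M) above the reactant at its lowest located minimum at ωB97M-V/def2-TZVP//B3LYP-D3(BJ)/def2-SVP in the gas phase.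

Now we hold the geometries still and go through the other levels. The barrier in electronic energy above the reactant at its lowest located minimum in the gas phase, always with the saddle point and the minima on both sides as optimised at B3LYP-D3(BJ)/def2-SVP, comes to 52.1 kcal/mol at B3LYP-D3(BJ)/def2-SVP, 54.7 kcal/mol at B3LYP-D3(BJ)/6-31G(d), 59.7 kcal/mol at M06-2X/def2-TZVP, 56.5 kcal/mol at ωB97X-D/def2-TZVP and 57.0 kcal/mol at ωB97M-V/def2-TZVP. Against the level that optimised the geometries, going from B3LYP-D3(BJ)/def2-SVP to B3LYP-D3(BJ)/6-31G(d)//B3LYP-D3(BJ)/def2-SVP, in electronic energy in the gas phase, raises the barrier, counted from the reactant at its lowest located minimum, by 2.6 kcal/mol. Next, going from B3LYP-D3(BJ)/def2-SVP to ωB97X-D/def2-TZVP//B3LYP-D3(BJ)/def2-SVP, in electronic energy in the gas phase, raises the barrier, counted from the reactant at its lowest located minimum, by 4.4 kcal/mol. Then going from B3LYP-D3(BJ)/def2-SVP to M06-2X/def2-TZVP//B3LYP-D3(BJ)/def2-SVP, in electronic energy in the gas phase, raises the barrier, counted from the reactant at its lowest located minimum, by 7.6 kcal/mol.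

The medium is the last thing we vary. Going from the gas phase to a conductor-like polarizable continuum model of acetonitrile at B3LYP-D3(BJ)/def2-SVP, in electronic energy, moves the barrier, counted from the reactant at its lowest located minimum, by 1.0 kcal/mol, which counts as about the same, and going from the gas phase to the SMD (solvation model based on density) continuum model of acetonitrile at B3LYP-D3(BJ)/def2-SVP, in electronic energy, moves the barrier, counted from the reactant at its lowest located minimum, by 0.8 kcal/mol, which counts as about the same. The second solvent on our list gets the same treatment. Going from the gas phase to a conductor-like polarizable continuum model of toluene at B3LYP-D3(BJ)/def2-SVP, in electronic energy, moves the barrier, counted from the reactant at its lowest located minimum, by 0.5 kcal/mol, which counts as about the same, and going from the gas phase to the SMD (solvation model based on density) continuum model of toluene at B3LYP-D3(BJ)/def2-SVP, in electronic energy, moves the barrier, counted from the reactant at its lowest located minimum, by 0.3 kcal/mol, which counts as about the same.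

Where does the step lead? The path ends with a 7.4 kcal/mol reaction energy in electronic energy between the minima at the two ends of the path at ωB97M-V/def2-TZVP//B3LYP-D3(BJ)/def2-SVP in the gas phase. The calculation also has a 6.7 kcal/mol reaction energy in electronic energy between the minima at the two ends of the path at B3LYP-D3(BJ)/def2-SVP in the gas phase.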